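What exactly is meant by the barrier of the step `COC(=O)[c:8]1o[cH:3][cH:9][cH:7]1.C1CC([CH:5]=[O:1])C1>>COC(=O)[C@@:8]12O[C@@H:3]([CH:9]=[CH:7]1)[C@@H:5](C1CCC1)[O:1]2`, and how high is it?

Two bonds form: C3-C5 and C8-O1. C5-O1 drops to a single bond, C3-C9 and C7-C8 each drop to a single bond, and C9-C7 rises to a double bond. Now read the labels. C8 carries the ester group and is bonded to the oxygen of the five-membered ring, and C3 is the other ring carbon bonded to that oxygen. C5 carries the cyclobutyl group, and O1 is the oxygen on C5. So C5 and O1 form a new bridge between C3 and C8. At the transition state the reacting atoms form a ring of six atoms, and its shape is endo.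

The step drawn here, read from left to right, is a hetero-Diels-Alder reaction of a diene with a heterodienophile.

Now to your question. How high does the saddle point stand, and does that height stay the same from one kind of energy to the next?

Energies are given in electronic energy at ωB97M-V/def2-TZVP//B3LYP-D3(BJ)/def2-SVP in the gas phase and a barrier is counted from the separated molecules, unless something else is named. Start there: the step has a 26.9 kcal/mol barrier in electronic energy above the separated molecules at ωB97M-V/def2-TZVP//B3LYP-D3(BJ)/def2-SVP in the gas phase. Zero-point energy comes in next, and the step shows a 28.3 kcal/mol barrier in electronic energy with zero-point energy above the separated molecules at ωB97M-V/def2-TZVP//B3LYP-D3(BJ)/def2-SVP in the gas phase. With enthalpy, the same saddle point has a 27.5 kcal/mol barrier in enthalpy above the separated molecules at ωB97M-V/def2-TZVP//B3LYP-D3(BJ)/def2-SVP in the gas phase. Free energy is the next kind, and there the saddle point has a 42.1 kcal/mol barrier in free energy (harmonic, 1 atm) above the separated molecules at ωB97M-V/def2-TZVP//B3LYP-D3(BJ)/def2-SVP in the gas phase.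

The soft vibrations can be treated another way. The treatment of low modes after Grimme gives each vibration an entropy between that of a harmonic oscillator and that of a free rotor, closer to the rotor the softer the vibration, while zero-point energy and enthalpy stay harmonic. With that treatment, the step has a 42.7 kcal/mol barrier in free energy (low modes after Grimme, 1 atm) above the separated molecules at ωB97M-V/def2-TZVP//B3LYP-D3(BJ)/def2-SVP in the gas phase.

The standard state is the remaining choice. On the new standard state, the harmonic treatment gives a 40.2 kcal/mol barrier in free energy (harmonic, 1 M) above the separated molecules at ωB97M-V/def2-TZVP//B3LYP-D3(BJ)/def2-SVP in the gas phase. The treatment after Grimme gives a 40.8 kcal/mol barrier in free energy (low modes after Grimme, 1 M) above the separated molecules at ωB97M-V/def2-TZVP//B3LYP-D3(BJ)/def2-SVP in the gas phase.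

Where does the step lead? The calculation gives a reaction energy that comes to 11.0 kcal/mol in electronic energy between the minima at the two ends of the path at ωB97M-V/def2-TZVP//B3LYP-D3(BJ)/def2-SVP in the gas phase. It also gives a reaction energy that comes to 19.5 kcal/mol in electronic energy between the minima at the two ends of the path at B3LYP-D3(BJ)/def2-SVP in the gas phase.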